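Two new bonds have to be made in `C/[N+:5]([CH2-:1])=[CH:6]/C#N.C[C:8]#[C:9]Br>>C[N:5]1[CH2:1][C:9](Br)=[C:8](C)[C@@H:6]1C#N`: C6-C8 and C1-C9, and no pair of atoms bonded on the left is parted on the right. As drawn, from left to right, this step is a 1,3-dipolar cycloaddition of an azomethine ylide to an alkyne. The dipole unit of the ylide `[CH2-:1]/[N+:5](C)=[CH:6]\C#N` is an open chain of three heavy atoms. C1 is a methylene end with a formal negative charge; N5 carries the formal positive charge and a methyl group; C6 bears one hydrogen and a cyano group and is doubly bonded to N5. The alkyne `C[C:8]#[C:9]Br` has a triple bond between C8 and C9, with a methyl group on C8 and a bromine atom on C9. The product `C[C:8]1=[C:9](Br)[CH2:1][N:5](C)[C@H:6]1C#N` is a neutral five-membered ring containing N5, C1, C9, C8 and C6. C1-C9 joins the methylene end to the carbon bearing bromine, and C6-C8 joins the carbon bearing the cyano group to the carbon bearing the methyl group. C8-C9 drops to a double bond, and N5 and C6 are singly bonded in the ring. N5 is a neutral nitrogen with three carbon neighbours. C6, bonded to N5, C8, the cyano carbon and one hydrogen, is a stereocentre, drawn with one configuration. Only the level of the energy changes: the geometries are those of B3LYP-D3(BJ)/def2-SVP; all energies are electronic energies in the gas phase; by reaction energy is meant the difference between the separate, relaxed molecules of the two sides. From B3LYP/def2-SVP to B3LYP-D3(BJ)/def2-SVP this step's reaction energy goes from -69.8 kcal/mol to -78.2 kcal/mol, a shift of -8.4 kcal/mol. Over 482 counted steps of this class, shifts run from -9.2 kcal/mol to -6.0 kcal/mol in eight cases of ten, with a median of -7.4 kcal/mol; this step is among those counted and lies inside that span. Given a further step of the class, the estimate of the reaction energy at B3LYP-D3(BJ)/def2-SVP is the value at B3LYP/def2-SVP less 7.4 kcal/mol, with a margin of 1.8 kcal/mol, as far as that span reaches from the median; the margin is on the shift between the two levels alone, not on how accurate either level is. This step by the rule: -69.8 kcal/mol less 7.4 kcal/mol comes to -77.2 kcal/mol; the calculation at B3LYP-D3(BJ)/def2-SVP has -78.2 kcal/mol, 1.0 kcal/mol away, inside the margin.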